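`[CH2:1]=[S+:4][O-:3].CC(=O)c1ccc([C:6]#[CH:2])cc1`

When the group on C6 of the alkyne that adds to `[CH2:1]=[S+:4][O-:3]` is changed from 4-acetylphenyl to trifluoromethyl, what happens to the barrier and to the transition state?

The two alkynes are `[CH:2]#[C:6]c1ccc(C(C)=O)cc1` and `[CH:2]#[C:6]C(F)(F)F`: each has a hydrogen on C2 and the varied group on C6. C6 gains a bond in the reaction, so the change sits directly on a reacting atom. The partner `[CH2:1]=[S+:4][O-:3]` is the same in both reactions and brings C1, S4 and O3. The step for the 4-acetylphenyl member is `[CH2:1]=[S+:4][O-:3].CC(=O)c1ccc([C:6]#[CH:2])cc1>>CC(=O)c1ccc([C:6]2=[CH:2][O:3][S:4][CH2:1]2)cc1`, and the trifluoromethyl member is built the same way. C1-C6 is one new bond and O3-C2 is the other, and together they close a ring of five atoms: C1, C6, C2, O3 and S4. In that ring C1-S4 drops to a single bond. C6-C2, a triple bond in the alkyne, is a double bond in the products `CC(=O)c1ccc(C2=COSC2)cc1` and `FC(F)(F)C1=COSC1`.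

The forecaster reasoned that the trifluoromethyl group would pull electron density strongly and directly from C6. The 4-acetylphenyl group was thought to act only through its conjugated aryl bridge, with a diluted effect at C6. The forecaster expected conjugation with the aryl ring to make bending the alkyne costlier. The forecaster concluded that the trifluoromethyl member would have the lower barrier, and it guessed a figure for the gap.

Barriers are counted from the separated molecules; unless something else is named they are given in electronic energy, in the gas phase, at ωB97M-V/def2-TZVP//B3LYP-D3(BJ)/def2-SVP. The blind forecast that the trifluoromethyl member would have the lower barrier holds: the barrier in electronic energy above the separated molecules at ωB97M-V/def2-TZVP//B3LYP-D3(BJ)/def2-SVP in the gas phase for the 4-acetylphenyl member, 23.4 kcal/mol, is higher than that for the trifluoromethyl member, 17.8 kcal/mol. As for the size of the gap, the blind forecast of 2.0 kcal/mol for the gap by which the trifluoromethyl member would lie below the other, both barriers taken in electronic energy above the separated molecules at ωB97M-V/def2-TZVP//B3LYP-D3(BJ)/def2-SVP in the gas phase, came out 3.6 kcal/mol too small. Set member against member, the barrier in electronic energy above the separated molecules at ωB97M-V/def2-TZVP//B3LYP-D3(BJ)/def2-SVP in the gas phase of the 4-acetylphenyl member lies 5.6 kcal/mol above that of the trifluoromethyl member.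

Now the two transition states. The bond orders are of Wiberg's kind, in the IAO basis and the charges are IAO charges, at B3LYP-D3(BJ)/def2-SVP. The varied group stands on C6. Attention goes to C1-C6, the new bond at that atom. C1-C6 at the transition state of the 4-acetylphenyl member, 2.32 Å, is longer than that bond at the transition state of the trifluoromethyl member, 2.24 Å. Then comes O3-C2, the new bond at the other alkyne carbon. O3-C2 at the transition state of the 4-acetylphenyl member, 2.01 Å, is shorter than that bond at the transition state of the trifluoromethyl member, 2.14 Å.

How evenly do the two bonds change? O3-C2 and C1-C6 are about equally far along at the transition state of the 4-acetylphenyl member. And where on the path do the saddle points stand? The transition state is early in both members.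

The charges on the reacting atoms come next. The two members are about the same in the charge on C1 and the charge on O3, all at the transition state. At the atom that carries the varied group, the charge on C6 at the transition state of the trifluoromethyl member, -0.14 e, is more negative than that at the transition state of the 4-acetylphenyl member, -0.08 e.

Where does the step end? For the two ring products, the reaction energy in electronic energy between the separate, relaxed molecules of the two sides at ωB97M-V/def2-TZVP//B3LYP-D3(BJ)/def2-SVP in the gas phase for the trifluoromethyl member, -60.1 kcal/mol, is lower than that for the 4-acetylphenyl member, -51.8 kcal/mol.

Does the O3-C2 distance at the transition state go along with the barrier in this pair?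

In this pair the lower barrier in electronic energy above the separated molecules at ωB97M-V/def2-TZVP//B3LYP-D3(BJ)/def2-SVP in the gas phase goes with the longer O3-C2 distance at the transition state.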